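Start with what is drawn, and look at the groups around the reacting atoms: `FC(F)(F)C(F)(F)[C:5](/[CH:1]=[CH:9]/COC[CH:8]=[CH2:3])=[CH2:6]>>FC(F)(F)C(F)(F)[C:5]1=[CH:1][C@H:9]2COC[C@H:8]2[CH2:3][CH2:6]1`. What sits where? C5 carries the pentafluoroethyl group and the methylene end C6. C1 links C5 to C9. C9 carries a methylene that runs through the ether oxygen and a second methylene to C8, and C8 holds the terminal methylene C3. The step drawn here, read from left to right, is an intramolecular Diels-Alder reaction. Which bonds change? C9-C8 forms and C6-C3 forms. C1-C5 rises to a double bond; C9-C1 drops to a single bond; C5-C6 drops to a single bond; C8-C3 drops to a single bond. The product is drawn with a six-membered carbon ring fused to a five-membered ring that holds the ether oxygen, and the ring fusion at the saddle point is cis.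

What would you guess from these structures alone? The forecaster reasoned that neither reacting unit would be activated in a complementary way. It thought the pentafluoroethyl group should do little for a normal-demand pairing with a plain alkene. It reasoned that the tether would bring the reacting ends together at some cost in the shape it forces. For the overall energy, the forecaster argued that two sigma bonds in place of two pi bonds should be worth a great deal. It judged that the cis junction would take a little of that back.

How high is the barrier, then? Unless something else is named, an energy here is an electronic energy at ωB97M-V/def2-TZVP on geometries from B3LYP-D3(BJ)/def2-SVP in the gas phase and a barrier is counted from the reactant at its lowest located minimum. The calculation gives a barrier of 21.2 kcal/mol at ωB97M-V/def2-TZVP//B3LYP-D3(BJ)/def2-SVP in the gas phase, in electronic energy, above the reactant at its lowest located minimum. The blind forecast of 26.0 kcal/mol for the barrier in electronic energy above the reactant at its lowest located minimum at ωB97M-V/def2-TZVP//B3LYP-D3(BJ)/def2-SVP in the gas phase lies 4.8 kcal/mol over the calculated value.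

But which energy do you mean when you say barrier? The next rung of the ladder is a barrier of 22.1 kcal/mol at ωB97M-V/def2-TZVP//B3LYP-D3(BJ)/def2-SVP in the gas phase, in electronic energy with zero-point energy, above the reactant at its lowest located minimum. Then comes a barrier of 20.8 kcal/mol at ωB97M-V/def2-TZVP//B3LYP-D3(BJ)/def2-SVP in the gas phase, in enthalpy, above the reactant at its lowest located minimum. Going on, you reach a barrier of 25.0 kcal/mol at ωB97M-V/def2-TZVP//B3LYP-D3(BJ)/def2-SVP in the gas phase, in free energy (harmonic, 1 atm), above the reactant at its lowest located minimum. Treat the low modes differently and you find a barrier of 24.0 kcal/mol at ωB97M-V/def2-TZVP//B3LYP-D3(BJ)/def2-SVP in the gas phase, in free energy (low modes after Grimme, 1 atm), above the reactant at its lowest located minimum.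

What is a standard state? It is the reference concentration or pressure to which each species is referred when its free energy is counted. Changing it gives a barrier of 25.0 kcal/mol at ωB97M-V/def2-TZVP//B3LYP-D3(BJ)/def2-SVP in the gas phase, in free energy (harmonic, 1 M), above the reactant at its lowest located minimum.

Now keep the geometries and change the method. With the saddle point and the minima on both sides kept as optimised at B3LYP-D3(BJ)/def2-SVP, the barrier in electronic energy above the reactant at its lowest located minimum in the gas phase comes to 16.6 kcal/mol at B3LYP-D3(BJ)/def2-SVP, 15.2 kcal/mol at B3LYP-D3(BJ)/6-31G(d), 20.0 kcal/mol at M06-2X/6-311+G(d,p), 14.7 kcal/mol at PBE0-D3(BJ)/def2-SVP and 21.2 kcal/mol at ωB97M-V/def2-TZVP.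

And a surrounding medium? At B3LYP-D3(BJ)/def2-SVP, in electronic energy, a conductor-like polarizable continuum model of acetonitrile in place of the gas phase moves the barrier, counted from the reactant at its lowest located minimum, by 0.6 kcal/mol: the two values count as about the same.

Where does the step lead? The path ends with a reaction energy of -44.9 kcal/mol at ωB97M-V/def2-TZVP//B3LYP-D3(BJ)/def2-SVP in the gas phase, in electronic energy, between the minima at the two ends of the path. The blind forecast of -38.0 kcal/mol for the reaction energy in electronic energy between the reactant and the product, each at its lowest located minimum at ωB97M-V/def2-TZVP//B3LYP-D3(BJ)/def2-SVP in the gas phase lies 6.2 kcal/mol over the calculated value.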